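The bonds to be made in `Cl[C:9]([CH:4]=[CH2:8])=[CH2:2].C1CC[C:7](=[S:6])CC1>>Cl[C:9]1=[CH:4][CH2:8][C:7]2(CCCCC2)[S:6][CH2:2]1` are C8-C7 and C2-S6. As drawn, from left to right, this step is a hetero-Diels-Alder reaction of a diene with a thiocarbonyl compound. The left side holds two molecules. One is a four-carbon diene, `[CH2:8]=[CH:4][C:9](=[CH2:2])Cl`, with the chain C2, C9, C4, C8: C2 and C8 are its methylene ends, C4 carries one hydrogen, and C9 carries the chlorine atom. The other is cyclohexanethione, `[S:6]=[C:7]1CCCCC1`, whose ring carbon C7 is double-bonded to the sulfur atom S6 and joined to two ring methylene groups. C8-C7 links one diene end to the thione carbon, and C2-S6 links the other end to sulfur. C8-C4 drops to a single bond, and so do C9-C2 and C7-S6, while C4-C9 rises to a double bond. The right side holds one molecule, `Cl[C:9]1=[CH:4][CH2:8][C:7]2(CCCCC2)[S:6][CH2:2]1`, with a new six-membered ring of C9, C4, C8, C7, S6 and C2, in which S6 is the one heteroatom. C7 is a member of this ring and of the carbocycle of six carbons, and it bears no hydrogen. C8 and C2 are methylene groups of the new ring, with C2 lying between S6 and C9. By reaction energy is meant the difference between the separate, relaxed molecules of the two sides; all energies are electronic energies in the gas phase; both levels are run on one set of geometries, from B3LYP-D3(BJ)/def2-SVP. The reaction energy of this step is -27.9 kcal/mol at B3LYP/def2-SVP, -38.3 kcal/mol at B3LYP-D3(BJ)/def2-SVP, a shift of -10.4 kcal/mol. For this class (160 counted steps), the shift has a median of -11.5 kcal/mol, eight of ten from -14.2 kcal/mol to -7.9 kcal/mol; this step is among those counted and lies inside that span. On a further step of the class, its reaction energy at B3LYP/def2-SVP less 11.5 kcal/mol stands for the one at B3LYP-D3(BJ)/def2-SVP, usually to within 3.6 kcal/mol, as far as that span reaches from the median; that margin is on the change of level alone. On this step: -27.9 kcal/mol less 11.5 kcal/mol gives -39.4 kcal/mol, where B3LYP-D3(BJ)/def2-SVP gives -38.3 kcal/mol, a gap of 1.1 kcal/mol, inside the margin; without the median shift the two values lie 10.4 kcal/mol apart.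

How often such an estimate holds was counted on some computed cases of the class; for further cases it may hold less often.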